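The bonds that have to be made and broken are named by the labels of the reaction as drawn: `C[Se@:2](=[O:5])[C@:6]1(C2CCCC2)CC[CH2:4]1>>C[Se:2][OH:5].C1CCC([C:6]2=[CH:4]CC2)C1`. As drawn, from left to right, this step is a selenoxide syn elimination.

One molecule stands on the left, and two stand on the right. H4-O5 is the one new bond on the product side, and H4-C4 and C6-Se2 are gone. In the reactant, Se2 carries a methyl group, C6, and O5 by a double bond. C6 is a member of a four-membered carbocycle and bears a cyclopentyl group, a saturated five-membered ring joined to it through one carbon. C4 is the ring neighbour of C6, a methylene carbon with H4 as one of its two hydrogens, and the other two ring atoms are methylene carbons as well. H4 passes from C4 to O5, and Se2 leaves C6. One product is methaneselenenic acid, where Se2 bears the methyl group and a single bond to O5, and O5 bears the former H4. C4-C6 rises to a double bond, and the four-membered ring becomes that of the second product, a cyclobutene with the cyclopentyl group on C6 and one hydrogen on C4.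

The energies are electronic, in the gas phase; the two levels differ in how the energy is computed, not in the structures: the geometries are those of B3LYP-D3(BJ)/def2-SVP; a reaction energy is the difference between the separate, relaxed molecules of the two sides. The reaction energy of this step is -4.0 kcal/mol at B3LYP/def2-SVP, 7.4 kcal/mol at B3LYP-D3(BJ)/def2-SVP, a shift of +11.4 kcal/mol; so the reaction energy changes sign with the level. Within the class, over 99 counted steps, the same change of level shifts the reaction energy by +8.2 kcal/mol in the median, by +6.4 kcal/mol to +11.7 kcal/mol in eight of ten; among those counted, this step lies inside that span. As to a further step of the class, the reaction energy at B3LYP-D3(BJ)/def2-SVP is estimated as the one at B3LYP/def2-SVP plus 8.2 kcal/mol, allowing 3.5 kcal/mol, that span's farthest reach from its median; such a margin covers the move from one level to the other and says nothing of the error left at the second. Applied to this step, the rule turns -4.0 kcal/mol into 4.2 kcal/mol (plus 8.2 kcal/mol); the value computed at B3LYP-D3(BJ)/def2-SVP is 7.4 kcal/mol, a gap of 3.2 kcal/mol, inside the margin.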